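Student: In this fragmentation, which bonds change, and how far has each come at the saddle point?

Begin with the drawing of the reactant, `[H]/N=[C:3](N)/[C:6](N)=[C:2](/C)[NH2:5]`. C2 and C6 share a double bond. C2 carries a methyl group and the amino nitrogen N5; C6 carries an amino group of its own and is tied by a single bond to C3. C3 in turn holds an imine nitrogen and a further amino group. The products are `C[C:2]#[C:6]N` and `N=[C:3](N)[NH2:5]`. Setting the two drawings side by side gives the list of changes. C3-N5 forms. C6-C3 breaks. C2-N5 breaks. In the product drawing C2 and C6 are joined by a triple bond, and C3 has three nitrogens around it. The four reacting atoms C2, C6, C3 and N5 make up a ring of four atoms at the transition state.

What would one expect from the structures alone? The forecaster reasoned that C3 would attract the lone pair of N5, since C3 bears an imine nitrogen and an amino group. It reasoned that the bond from N5 to C2 should loosen strongly as the new contact builds up. The forecaster thought that the carbon-carbon single bond to C3 would have some double-bond character from conjugation in the reactant, so that it should be stretched only moderately at the saddle point. For the barrier, the forecaster argued that a four-membered arrangement with no catalyst should be costly. It reasoned that a delocalised diamino system would be given up for an alkyne and that a carbon-carbon bond would be cut outright, so the barrier was expected to be high.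

Now the geometry. The calculation gives lengths of 1.54 Å for C3-N5 and 1.75 Å for C6-C3 and 2.07 Å for C2-N5 at the transition state. For the carbon-carbon bond, the forecast of 1.95 Å for C6-C3 came out 0.20 Å too long. For the bond from the leaving nitrogen, the forecast of 2.05 Å for C2-N5 came out 0.02 Å too short, which counts as a hit.

Lengths of different kinds of bond are awkward to set against each other, and bond orders serve here. A word on what they mean: charges are IAO charges and bond orders are Wiberg bond orders in the IAO basis, at B3LYP-D3(BJ)/def2-SVP on the data set's geometries. On how far each has come: C3-N5 has made 75% of its change in bond order at the transition state, and C2-N5 has made 68% of its change in bond order. For the remaining bond, C6-C3 has made 43% of its change in bond order. On the two breaking bonds: the blind forecast that C2-N5 would be further along than C6-C3 at the transition state holds: at the transition state, C2-N5 is further along than C6-C3. The calculation also finds a C6-C2 bond order of 1.93 at the transition state. As for the place of the saddle point between the two sides, the transition state is late.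

Only now the energies, and a convention for them: unless something else is named, an energy here is an electronic energy at B3LYP-D3/TZVP in the gas phase, and a barrier is counted from the reactant as the data set optimised it on its own. The energies are the RGD1 data set's own, at B3LYP-D3/TZVP; the set assigned the saddle point to this reaction with a trained classifier and reports no path followed from it at a DFT level; bond orders and charges are ours, at B3LYP-D3(BJ)/def2-SVP on the data set's geometries. The calculation gives a 91.9 kcal/mol barrier in electronic energy at B3LYP-D3/TZVP in the gas phase (above the reactant as the data set optimised it on its own). On that height, the blind forecast of 62.0 kcal/mol for the barrier in electronic energy at B3LYP-D3/TZVP in the gas phase (above the reactant as the data set optimised it on its own) came out 29.9 kcal/mol too low. Comparing the two sides, the calculation gives a reaction energy of 34.9 kcal/mol in electronic energy at B3LYP-D3/TZVP in the gas phase (between the molecules of the two sides, each as the data set optimised it on its own). For the back reaction, guanidine adding across the alkyne, the calculation gives a reverse barrier of 57.1 kcal/mol in electronic energy at B3LYP-D3/TZVP in the gas phase (above the separate products, each as the data set optimised it on its own).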